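In `CC(=O)O[CH2:6][CH2:3][Se@:2](C)=[O:9]>>CC(=O)O[CH:6]=[CH2:3].C[Se:2][OH:9]`, what becomes of the bonds H6-O9, H6-C6, C3-Se2, C6-C3 and Se2-O9, and what barrier does the step carry?

As drawn, from left to right, this step is a selenoxide syn elimination.

One new bond has to be made, H6-O9, and two have to be broken, H6-C6 and C3-Se2. Two further bonds keep their atoms and change in order: C6-C3 rises to a double bond and Se2-O9 drops to a single bond. The reactant `CC(=O)O[CH2:6][CH2:3][Se@:2](C)=[O:9]` is one neutral open-chain molecule with no ring as drawn. Its two-carbon link is C6 and C3. C6 carries the oxygen of an acetate ester, H6 and a second hydrogen; C3 carries two hydrogens and Se2. Se2 bears three groups, namely C3, a methyl group and the doubly bonded oxygen O9, and it is drawn as a stereocentre with a defined configuration. The reacting atoms lie along one chain: H6 on C6, C6 on C3, C3 on Se2, Se2 on O9. At the saddle point H6, C6, C3, Se2 and O9 form a ring of five atoms. The acetate group and the methyl group on selenium stand outside the change as drawn: none of their bonds is among those made or broken. Two molecules leave the step. In `[CH2:3]=[CH:6]OC(C)=O`, vinyl acetate, the new double bond C6-C3 joins a carbon bearing the ester oxygen and one hydrogen to a methylene end. In `C[Se:2][OH:9]`, Se2 bears the methyl group and O9, and O9 now bears the former H6.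

Geometries from B3LYP-D3(BJ)/def2-SVP; on them electronic energies in the gas phase, barriers from the reactant at its lowest located minimum. 21.6 kcal/mol at B3LYP/def2-SVP, 22.3 kcal/mol at B3LYP-D3(BJ)/def2-SVP: this step's barrier moves by +0.7 kcal/mol between the two. Eight of ten of the 57 steps of its class computed alike show a move between +0.1 kcal/mol and +1.3 kcal/mol, with a median of +0.7 kcal/mol: this step lies inside that span. Add the class's median to a barrier at B3LYP/def2-SVP: in eight of ten or more of these steps the sum lay within 0.6 kcal/mol of the barrier at B3LYP-D3(BJ)/def2-SVP; on a next step of the class allow for as much. For this step the sum is 22.3 kcal/mol and the barrier at B3LYP-D3(BJ)/def2-SVP 22.3 kcal/mol: 0.0 kcal/mol apart, within the allowance; without the median added the miss is 0.7 kcal/mol; this step is one of the 57 steps counted. This step's barrier is better taken from ωB97M-V/def2-TZVP, which on the same geometries gives 31.5 kcal/mol.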